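`C[C:7](C)=[C:4]=O.C1[CH:3]=[CH:2]1`

Two methyl groups sit on C7 of the ketene `C[C:7](C)=[C:4]=O`, and the neighbouring atom C4 carries the oxygen and no further substituent. In the cyclopropene `C1[CH:3]=[CH:2]1`, C2 and C3 each carry one hydrogen, and a ring methylene stands next to both of them. The reaction as drawn is `C[C:7](C)=[C:4]=O.C1[CH:3]=[CH:2]1>>C[C:7]1(C)[C:4](=O)[C@@H:3]2C[C@H:2]12`. As drawn, from left to right, this step is a [2+2] cycloaddition of a ketene with an alkene to a cyclobutanone.

The ketene is a chain of three heavy atoms, C7, C4 and the oxygen, joined by two double bonds that share C4. C7 is bonded to three carbons: the two methyl carbons and C4. The cyclopropene is a three-membered ring of C2, C3 and the methylene carbon, with its double bond between C2 and C3. Neither C2 nor C3 bears any group beyond its hydrogen.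

Two new bonds form in this step. C7-C2 forms between the dimethyl-substituted end of the ketene and one alkene carbon, and C4-C3 forms between the central ketene carbon and the other alkene carbon. C7-C4 drops to a single bond, and C3-C2 drops to a single bond. The double bond from C4 to the oxygen stays as drawn, the methylene carbon stays bonded to C2 and C3, and no bond breaks.

The product has a new four-membered ring of C7, C4, C3 and C2, fused to the three-membered ring along C3-C2. C7 now bears two methyl groups within that ring, C4 is a ketone carbon, and C3 and C2 each bear one hydrogen and are drawn as stereocentres.

B3LYP-D3(BJ)/def2-SVP, gas phase, for energies, geometries and harmonic frequencies alike; in this class two molecules meet at the saddle point, and both barriers count from the separated molecules. Zero-point energy is what a molecule's vibrations keep at absolute zero; a barrier takes in its change from starting point to saddle point. A correction of +0.8 kcal/mol leads from 14.0 kcal/mol in electronic energy to 14.8 kcal/mol with zero-point energy. Four in five of 86 counted reactions of the class show a correction from +0.9 kcal/mol to +1.9 kcal/mol, median +1.4 kcal/mol. What to try on a further reaction of the class: add 1.4 kcal/mol, allow a margin of 0.5 kcal/mol; at least four cases in five stayed inside that. 14.0 kcal/mol plus 1.4 kcal/mol makes 15.4 kcal/mol; computed: 14.8 kcal/mol; the gap, 0.6 kcal/mol, lies outside the margin.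

How often such an estimate holds was counted on some computed cases of the class; for further cases it may hold less often.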